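At the saddle point of the step below, how much remains of the bond that breaks, how much exists of the bond that forms, and how high does that saddle point stand?

The reaction as drawn is `c1(ccc(cc1)C1CC[N:4](CC1)CCC(c1ccc(cc1)F)=O)F.C[CH2:6][Br:7]>>C[CH2:6][N@+:4]1(CCC(=O)c2ccc(F)cc2)CC[C@H](c2ccc(F)cc2)CC1.[Br-:7]`. The drawing shows an SN2 attack on an alkyl halide by a tertiary amine.

The substrate's ring is six-membered, and a fluorophenyl group stands on the ring carbon opposite the nitrogen. That nitrogen is N4, and it carries three carbons: two of the ring and a methylene of an open chain, which runs through a second methylene to a ketone carbonyl bearing another fluorophenyl group. C6 is the methylene carbon of the bromoethane, bonded to a methyl group, two hydrogens and Br7. Two bonds change: N4-C6 forms and C6-Br7 breaks. In the product N4 bears four carbons and a formal positive charge, and Br7 is a bromide anion.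

How long are these two bonds at the saddle point, set beside their lengths on either side? The bromoethane in the reactants has C6-Br7 of length 1.95 Å at the reactant end of the path, and the product has N4-C6 of length 1.52 Å at the path's product end. The transition state shows 1.99 Å for N4-C6 and 2.57 Å for C6-Br7 at the saddle point. What angle do the three reacting atoms make there? The computed structure shows N4-C6-Br7 at 158° at the transition state.

How far has each bond changed? Here, GFN2-xTB provided both the charges and the Wiberg bond orders. The saddle point has N4-C6 with a bond order of 0.37 at the saddle point and C6-Br7 with a bond order of 0.50.

Which partner gives electrons, and which receives them? In the calculation, the substrate has given up charge at the saddle point, and the bromoethane has taken up charge at the transition state.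

How high, then, does the saddle point stand? Throughout, energies are gas-phase free energy (low modes treated after Grimme, 1 atm and 298 K), measured from the complex of the two partners, where nothing else is named. OrbMol v2 (a neural network potential) produced the geometries and energies. The calculation gives this step a barrier of 33.2 kcal/mol. The barrier rests on a single initial conformer. The potential stands in for ωB97M-V in def2-TZVPD.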